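`C[SiH2:5][CH2:2]/[CH:8]=[CH:6]/c1ccc(F)cc1>>C[SiH2:5][C@H:6](c1ccc(F)cc1)[CH:8]=[CH2:2]`

`C[SiH2:5][CH2:2]/[CH:8]=[CH:6]/c1cccc(C#N)c1>>C[SiH2:5][C@H:6](c1cccc(C#N)c1)[CH:8]=[CH2:2]`

The two reactions drawn here belong to one class: read from left to right, each is a 1,3-silyl shift of an allylsilane.

The 4-fluorophenyl member and the 3-cyanophenyl member share one skeleton. Si5 carries a methyl group and two hydrogens and is bonded to the methylene carbon C2. C2 is bonded to C8, and C8 is double-bonded to C6, trans as drawn, with an aryl ring on C6. In both reactions, Si5-C6 forms and Si5-C2 breaks. C2-C8 rises to a double bond and C8-C6 drops to a single bond. The methyl group and the hydrogens on silicon keep their bonds as drawn. The one group that differs is the aryl ring on C6, so it sits directly on a reacting atom, the one where the new bond to silicon forms. In the 4-fluorophenyl member, the ring has a fluorine para to the ring carbon bonded to C6. In the 3-cyanophenyl member, it has a cyano group meta to that carbon. Each of these two substituents lies on the ring, off the reacting atoms. Each product has Si5, the aryl ring and a hydrogen on C6, which is a stereocentre as drawn. C6 is also bonded to C8 of a terminal vinyl group, whose double bond is C2-C8.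

Two barriers that lie 1.0 kcal/mol or less apart count as too close to call; both kinds of energy are computed on one set of geometries, optimised at B3LYP-D3(BJ)/def2-SVP, with the harmonic frequencies from there; the barriers are given at B3LYP-D3(BJ)/def2-SVP, in the gas phase, all of them; the zero of both barriers is the reactant at its lowest located minimum; for the free energies every molecule counts as an ideal gas at 1 atm and 298.15 K.

In electronic energy, the 4-fluorophenyl member has a barrier of 47.9 kcal/mol and the 3-cyanophenyl member one of 46.8 kcal/mol; between the two lies a gap of 1.1 kcal/mol, the 3-cyanophenyl member being the lower.

In free energy one finds a barrier of 48.2 kcal/mol for the 4-fluorophenyl member and of 47.4 kcal/mol for the 3-cyanophenyl member, a gap of 0.8 kcal/mol: too close to call.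

The change from electronic energy to free energy moves the 4-fluorophenyl member's barrier by +0.3 kcal/mol and the 3-cyanophenyl member's by +0.6 kcal/mol; taken as the 3-cyanophenyl member's barrier less the 4-fluorophenyl member's, the gap is -1.1 kcal/mol in electronic energy and -0.8 kcal/mol in free energy, a move of 0.3 kcal/mol.

Over 245 counted pairs, made of 186 reactions of this class, the median size of a barrier's move is 0.4 kcal/mol, that of a gap's move 0.3 kcal/mol; 0.6 kcal/mol or less is the move of eight gaps in ten; 158 of the pairs have a gap that is called in electronic energy: in free energy the order is kept in 145 of these, turned round in none and too close to call in 13; this pair is one of those counted.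

Turning to a further pair of the class, the gap in free energy is usually found within 0.6 kcal/mol of the gap in electronic energy; a barrier by itself moves by 0.4 kcal/mol in the median, more than a gap (0.3 kcal/mol) but less than twice as far; the 0.6 kcal/mol comes from the spread of the gaps' moves and says nothing of the error of the harmonic treatment.

Worked on this pair: a move of 0.3 kcal/mol, within the allowance of 0.6 kcal/mol; the order of the two is called in electronic energy and too close to call in free energy.

How often such an estimate holds was counted on some computed cases of the class; for further cases it may hold less often.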